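A: Take the groups in the step as drawn: `C(COc1ccc(CN2CC[N:9](C2)Cc2oc3ccccc3c2)cc1)F.[Br:5][CH2:8]C=C>>C=C[CH2:8][N@+:9]1(Cc2cc3ccccc3o2)CCN(Cc2ccc(OCCF)cc2)C1.[Br-:5]`. The substrate holds a five-membered ring with two nitrogen atoms. N9 is one of them, and it bears a benzofuranylmethyl arm and two ring carbons. The other ring nitrogen bears a benzyl group with a fluoroethoxy substituent. C8 carries a vinyl group and Br5.

B: Which bonds change?

A: N9-C8 forms and C8-Br5 breaks.

A: What happens here is a substitution of halide by a tertiary amine.

B: What would one expect from the structures alone?

A: The forecaster reasoned that two neutral molecules would give an ion pair here. It expected the transition state to have a stretched carbon-bromine bond and a largely formed nitrogen-carbon bond.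

B: And the height of the barrier?

A: The forecaster argued that the vinyl group and the bromide leaving group should lower it. It also expected attraction between the large substrate and the allyl bromide to help.

B: What would work against that?

A: The forecaster thought the tertiary N9 and the second ring nitrogen would raise it. It concluded that the lowering features should outweigh these.

B: Now the calculation. How long are the two bonds at the saddle point?

A: For scale, the computation shows C8-Br5 measuring 1.96 Å in the path's first minimum and an N9-C8 distance of 1.52 Å at the product end of the path. Next comes lengths of 1.97 Å for N9-C8 and 2.57 Å for C8-Br5 at the saddle point, with an angle N9-C8-Br5 of 163° in the transition state.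

A: The blind guess of 2.05 Å for N9-C8 at the saddle ended up 0.08 Å too long.

A: The forecast of 2.50 Å for C8-Br5 was 0.07 Å too short.

B: What else describes that structure?

A: GFN2-xTB gave charges and Wiberg bond orders. Here the structure has an N9-C8 bond order of 0.37 at the saddle point and a C8-Br5 bond order of 0.44.

B: Which partner gives electrons?

A: The substrate has given up charge at the transition state, and the allyl bromide has taken up charge at the transition state.

B: Now the energy. How high is the barrier?

A: The zero is the isolated molecules, in gas-phase electronic energy, save where noted.

A: The geometries and energies were obtained with OrbMol v2 (a neural network potential).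

A: The climb comes out as a barrier of 20.2 kcal/mol. The path began from a single initial conformer.

A: The blind forecast of 15.0 kcal/mol for the barrier turned out 5.2 kcal/mol too low. The potential aims to copy ωB97M-V in def2-TZVPD.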